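Start with what the forecaster could see, and what not. It saw the drawn structures, the list of bonds that change, and the method that was going to be applied; it saw none of the results. You can put yourself in the same position. The reactant is `C=CN=C(O)O`, and with labels the step reads `C=[CH:5][N:6]=[C:9](O)[OH:8]>>C=[C:5]=[N:6][C:9](O)=[O:8].[H][H]`. C5 carries H5, and O8 carries H8. C5 is joined to N6, N6 to C9, and C9 to O8. Follow the atoms round and you have H5, C5, N6, C9, O8 and H8, a ring of six reacting atoms. C5-H5 breaks, O8-H8 breaks, and H8-H5 forms, so the two hydrogens leave as `[H][H]` and `C=C=NC(=O)O` remains.

What did the forecaster make of this? The forecaster reasoned that loss of a hydrogen molecule from a closed-shell molecule should be costly, because two sigma bonds would have to be largely broken while the new bond between the hydrogens would form only late. It thought that the six-membered arrangement would ease this but would still leave the barrier above that of ordinary pericyclic steps. The forecaster judged the cumulated product to be higher in energy than the conjugated reactant, and it expected this to push the transition state toward the product side. The forecaster pictured H8 leaving as a proton-like hydrogen and H5 as a hydride-like one, so it expected the bond from carbon to be stretched somewhat more than the bond from oxygen.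

Now to the optimised saddle point, beginning with the geometry. How long is the bond from carbon to its hydrogen? The reactant has a C5-H5 distance of 1.11 Å at the reactant end of the path, and the saddle point has a C5-H5 distance of 1.65 Å at the transition state. The forecast of 1.55 Å for C5-H5 was 0.10 Å too short, which counts as a hit. Turn next to the hydroxyl hydrogen. Here the calculation finds an O8-H8 distance of 0.97 Å at the reactant end of the path and then an O8-H8 distance of 1.52 Å at the transition state. On this second length, the forecast of 1.32 Å for O8-H8 was 0.20 Å too short.

How far have the bonds come in terms of bond order? A convention is needed for that: the bond orders are of Wiberg's kind, in the IAO basis and the charges are IAO charges, at B3LYP-D3(BJ)/def2-SVP. Counted this way, C5-H5 has made 73% of its change in bond order at the transition state, and O8-H8 has made 75% of its change in bond order. For the new bond between the hydrogens, H8-H5 has made 63% of its change in bond order. Across the set, on average the three forming and breaking bonds stand at 70% of their change in bond order. As to where the saddle point lies on the path, the blind forecast that the transition state would be late holds: the transition state is late.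

That leaves the height of the climb. One more convention applies from here on: energies are given in electronic energy at M06-2X/def2-TZVP//B3LYP-D3(BJ)/def2-SVP in the gas phase, unless something else is named, and a barrier is counted from the minimum at the reactant end of the path. The step has a 30.3 kcal/mol reaction energy in electronic energy between the minima at the two ends of the path at M06-2X/def2-TZVP//B3LYP-D3(BJ)/def2-SVP in the gas phase. The saddle point itself stands at a 58.2 kcal/mol barrier in electronic energy above the minimum at the reactant end of the path at M06-2X/def2-TZVP//B3LYP-D3(BJ)/def2-SVP in the gas phase. The blind forecast of 70.0 kcal/mol for the barrier in electronic energy above the minimum at the reactant end of the path at M06-2X/def2-TZVP//B3LYP-D3(BJ)/def2-SVP in the gas phase was 11.8 kcal/mol too high.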